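The step is drawn as `[Rh+2:5]<-1<-2<-3<-4(<-[c]5(C)[c]4([c]1([c-]3(C)[c]52C)C)C)([O:1]C(=[O:2])C)<-[n:3]1c(cccn1)-c1n(nc(-c2cccc3ccccc23)[cH:4]1)C>>[Rh+2:5]<-1<-2<-3<-45(<-[c]6([c]1(C)[c]4(C)[c]2(C)[c-]63C)C)(<-[O:1]=C(C)[OH:2])<-[n:3]1ncccc1-c1n(C)nc([c:4]15)-c1c2c(ccc1)cccc2`. Both energies and geometries were obtained with a neural network potential, OrbMol v2. The walk starts at the naphthyl group, whose ring carbon beside the ring fusion is attached to a pyrazole ring. The neighbouring position of the pyrazole is C4, the carbon that carries H4. Past C4 comes the pyrazole carbon that bears a pyridazine ring, and beside it stands the pyrazole nitrogen with its methyl group. The pyridazine ring leads on to N3, the nitrogen that lends its electrons to Rh5, and here the walk reaches the metal. At the start Rh5 bears pentamethylcyclopentadienyl and acetate. The acetate sits on Rh5 through O1, and O2 stands away from the metal as its open end. At the start C4 touches Rh5, though the drawing shows no bond. As drawn, Rh5-C4 and H4-O2 form, and C4-H4 breaks. What happens here is a carbon-hydrogen cleavage at rhodium in which a bound carboxylate takes the hydrogen. The end form of the drawing holds a five-membered ring made of Rh5, C4, the two carbons that link C4 to N3, and N3 itself, and the acetic acid formed in the step stays on the metal through O1.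

The drawing leaves several matters open. How far does C4 stand from the metal at each of the three points? How far has H4 travelled between C4 and O2 at the saddle, and along what line? Does O1 keep its place on Rh5 as O2 takes up the hydrogen? Does N3 keep its place as the new ring closes? What does the passage cost in energy?

Rh5-C4 stands at 2.20 Å in the transition structure, against 2.50 Å before the step and 2.05 Å after the step. C4-H4 passes from 1.08 Å before the step to 1.35 Å at the saddle point. At the saddle point H4-O2 is 1.28 Å, after the step 0.99 Å. The angle C4-H4-O2 measures 170° at the transition state. Before the step Rh5-O1 is 2.07 Å, at the transition state 2.10 Å, after the step 2.18 Å. At the saddle point Rh5-N3 stands at 2.11 Å; it is 2.12 Å before the step and 2.12 Å after the step. The angle N3-Rh5-C4 goes from 77° at the saddle to 77° after the step. The angle O1-Rh5-C4 measures 98° at the saddle point.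

The energies complete the picture. OrbMol v2 aims to copy ωB97M-V/def2-TZVPD; a small network taught at this level on similar steps corrected the electronic energies. The whole carries one positive charge, and no counterion was included. The zero is the starting form, in gas-phase electronic energy. The passage to the saddle point costs a barrier of 9.9 kcal/mol. A single initial conformer underlies the barrier. The barrier is counted from the form with a free carboxylate arm, not from the chelate. The second minimum sits 2.4 kcal/mol below the first. From there the step faces a return barrier of 12.3 kcal/mol. Zero-point energy is not part of the electronic energies, while a hydrogen moves in this step.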